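I start with the drawing. One reaction is `COC(=O)O[C:3](/[CH:5]=[CH:6]\[CH:8]=[CH2:2])=[CH2:9]>>COC(=O)O[C:3]1=[CH:5][CH:6]=[CH:8][CH2:2][CH2:9]1`. The other is `OC[C:3](/[CH:5]=[CH:6]\[CH:8]=[CH2:2])=[CH2:9]>>OC[C:3]1=[CH:5][CH:6]=[CH:8][CH2:2][CH2:9]1`. Both chains carry three double bonds as drawn, and both products carry two. Both products are drawn with a six-membered ring. C2 is a bare methylene end. C9 is a methylene end too, and it is bonded to C3. C3 carries the group that varies, and that puts the change next to a reacting atom. C2-C9 is the one new bond. C3-C9, C5-C6 and C2-C8 drop to single bonds. C5-C3 and C6-C8 rise to double bonds. In the methoxycarbonyloxy member an oxygen stands directly on C3. In the hydroxymethyl member a saturated carbon stands on C3, with the hydroxyl on that carbon.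

What does that one swap do? I set out what one would expect from the structures alone. The forecaster reasoned that the saturated arm would act mainly by size and by a weak inductive pull. The forecaster reasoned that the lone pair of the oxygen would push electron density onto C9. It expected the carbonyl of the carbonate to take some of that donation back. The forecaster expected the push to make the transition structure easier to reach than an evenly balanced one. It judged that the size of the two groups should separate them only slightly. The forecaster expected the methoxycarbonyloxy member to have the lower barrier, and it guessed a definite size for the gap.

Energies are given in electronic energy at ωB97M-V/def2-TZVP//B3LYP-D3(BJ)/def2-SVP in the gas phase and a barrier is counted from the reactant at its lowest located minimum, unless something else is named. Now for the two barriers: the blind forecast that the methoxycarbonyloxy member would have the lower barrier does not hold: the barrier in electronic energy above the reactant at its lowest located minimum at ωB97M-V/def2-TZVP//B3LYP-D3(BJ)/def2-SVP in the gas phase for the hydroxymethyl member, 27.8 kcal/mol, is lower than that for the methoxycarbonyloxy member, 29.0 kcal/mol. The blind forecast of 1.5 kcal/mol for the gap by which the methoxycarbonyloxy member would lie below the other, both barriers taken in electronic energy above the reactant at its lowest located minimum at ωB97M-V/def2-TZVP//B3LYP-D3(BJ)/def2-SVP in the gas phase, came out 2.7 kcal/mol too large. I put the pair side by side once more: the barrier in electronic energy above the reactant at its lowest located minimum at ωB97M-V/def2-TZVP//B3LYP-D3(BJ)/def2-SVP in the gas phase of the methoxycarbonyloxy member lies 1.2 kcal/mol above that of the hydroxymethyl member.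

Next I go to the saddle points. By bond order is meant the Wiberg bond order in the IAO basis, by charge the IAO charge, at B3LYP-D3(BJ)/def2-SVP. I take the methoxycarbonyloxy member now: the transition state of the methoxycarbonyloxy member is early. Then I turn to the other member: the transition state of the hydroxymethyl member is central. What sits on the two ends of the new bond? The two members are about the same in the charge on C2 and the charge on C9, all at the transition state. I commit to that and move on.

Where does the step end? The reaction energy in electronic energy between the reactant and the product, each at its lowest located minimum at ωB97M-V/def2-TZVP//B3LYP-D3(BJ)/def2-SVP in the gas phase for the hydroxymethyl member, -23.1 kcal/mol, is lower than that for the methoxycarbonyloxy member, -22.0 kcal/mol.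

One question remains: how far does the effect hang on the method? The calculation shows a 27.0 kcal/mol barrier in electronic energy above the reactant at its lowest located minimum at B3LYP-D3(BJ)/def2-SVP in the gas phase for the methoxycarbonyloxy member. Beside it stands a 26.0 kcal/mol barrier in electronic energy above the reactant at its lowest located minimum at B3LYP-D3(BJ)/def2-SVP in the gas phase for the hydroxymethyl member.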